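In `C=C[N:9]=[N+:8]=[N-:5].C1COC(C[C:6]#[CH:7])O1>>C=C[n:9]1[n:8][n:5][c:6](CC2OCCO2)[cH:7]1` two bonds have to be made, N9-C7 and N5-C6, and the drawing marks none as broken. N9 is the azide nitrogen that carries the vinyl group, N5 is the terminal azide nitrogen, and N8 stands between them. On the alkyne, C7 is the end carbon with its hydrogen, and C6 carries the methylene group that links it to a five-membered ring with two oxygens. C7-C6 is drawn as a triple bond in the alkyne and N8-N5 as a double bond in the azide, and both stand in the five-membered ring of three nitrogens and two carbons that the product contains. The step drawn here, read from left to right, is a 1,3-dipolar cycloaddition of an azide to an alkyne.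

The saddle point and the minima on both sides were optimised at B3LYP-D3(BJ)/def2-SVP in gas phase, and every other level discussed here is a single point on those same structures. This discussion therefore concerns one saddle point and nothing beyond it. Two questions are open. In which direction, and by how much, does each change of level shift the barrier? What height does the barrier have at each level?

For the numbers that follow, energies are given in electronic energy at B3LYP-D3(BJ)/def2-SVP in the gas phase and a barrier is counted from the separated molecules, unless something else is named. The names of the levels suggest an order, one functional after another and one basis set after another. The series opens with the functional family of the geometry's own level, and going from B3LYP-D3(BJ)/def2-SVP to B3LYP/6-31G(d)//B3LYP-D3(BJ)/def2-SVP, in electronic energy in the gas phase, raises the barrier, counted from the separated molecules, by 2.9 kcal/mol (this shift includes the effect of dropping the dispersion correction). A second functional on that same basis set comes next, and going from B3LYP-D3(BJ)/def2-SVP to M06-2X/6-31G(d)//B3LYP-D3(BJ)/def2-SVP, in electronic energy in the gas phase, raises the barrier, counted from the separated molecules, by 4.5 kcal/mol. The same second functional on a different basis set is the third case, where going from B3LYP-D3(BJ)/def2-SVP to M06-2X/def2-TZVP//B3LYP-D3(BJ)/def2-SVP, in electronic energy in the gas phase, raises the barrier, counted from the separated molecules, by 8.7 kcal/mol. A third functional on that basis set closes the series, and going from B3LYP-D3(BJ)/def2-SVP to ωB97M-V/def2-TZVP//B3LYP-D3(BJ)/def2-SVP, in electronic energy in the gas phase, raises the barrier, counted from the separated molecules, by 6.1 kcal/mol.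

Now the barriers themselves, in the same order of levels. The starting point is a 14.9 kcal/mol barrier at B3LYP-D3(BJ)/def2-SVP in the gas phase, in electronic energy, above the separated molecules. The opening single point has a 17.8 kcal/mol barrier at B3LYP/6-31G(d)//B3LYP-D3(BJ)/def2-SVP in the gas phase, in electronic energy, above the separated molecules. With the second functional the calculation gives a 19.4 kcal/mol barrier at M06-2X/6-31G(d)//B3LYP-D3(BJ)/def2-SVP in the gas phase, in electronic energy, above the separated molecules. That functional on the other basis set shows a 23.6 kcal/mol barrier at M06-2X/def2-TZVP//B3LYP-D3(BJ)/def2-SVP in the gas phase, in electronic energy, above the separated molecules. The series ends with a 21.0 kcal/mol barrier at ωB97M-V/def2-TZVP//B3LYP-D3(BJ)/def2-SVP in the gas phase, in electronic energy, above the separated molecules.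

The two ends of the step remain, taken level by level in that order. The geometry's own level has a -73.3 kcal/mol reaction energy at B3LYP-D3(BJ)/def2-SVP in the gas phase, in electronic energy, between the separate, relaxed molecules of the two sides. The opening single point gives a -70.2 kcal/mol reaction energy at B3LYP/6-31G(d)//B3LYP-D3(BJ)/def2-SVP in the gas phase, in electronic energy, between the separate, relaxed molecules of the two sides. The second functional comes out with a -78.4 kcal/mol reaction energy at M06-2X/6-31G(d)//B3LYP-D3(BJ)/def2-SVP in the gas phase, in electronic energy, between the separate, relaxed molecules of the two sides. On the other basis set, the same functional shows a -69.8 kcal/mol reaction energy at M06-2X/def2-TZVP//B3LYP-D3(BJ)/def2-SVP in the gas phase, in electronic energy, between the separate, relaxed molecules of the two sides. The series ends with a -73.3 kcal/mol reaction energy at ωB97M-V/def2-TZVP//B3LYP-D3(BJ)/def2-SVP in the gas phase, in electronic energy, between the separate, relaxed molecules of the two sides.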